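`CCC[C:9]#[N+:2][S-:7].FC(F)(F)[N:5]=[CH2:3]`

I start with the atoms. C9 carries a propyl chain and is triple-bonded to N2, and N2 holds S7. As drawn, N2 has a positive charge and S7 a negative one. In the other partner, N5 carries a trifluoromethyl group and is double-bonded to C3, a methylene end. I write the step out: `CCC[C:9]#[N+:2][S-:7].FC(F)(F)[N:5]=[CH2:3]>>CCC[C:9]1=[N:2][S:7][N:5](C(F)(F)F)[CH2:3]1`

C9-C3 forms. S7-N5 forms. C3-N5 drops to a single bond, and C9-N2 drops to a double bond. The product has a ring of five atoms: C9, N2, S7, N5 and C3. As drawn, from left to right, this step is a 1,3-dipolar cycloaddition of a nitrile sulfide to an imine. This way round is one of two ways in which these two partners could add; calculation alone does not settle which way such partners take in an experiment.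

The saddle point and the minima on both sides were optimised at B3LYP-D3(BJ)/def2-SVP. Every other level here is a single point on those structures. How high is the barrier at each level? And how far does each number differ from the number at the level of the optimisation? I settle the terms now. The level is B3LYP-D3(BJ)/def2-SVP in the gas phase, the energies are given in electronic energy and a barrier is counted from the separated molecules, unless something else is named.

I begin with a 4.8 kcal/mol barrier above the separated molecules, in electronic energy at B3LYP-D3(BJ)/def2-SVP in the gas phase. The first single point brings an 8.5 kcal/mol barrier above the separated molecules, in electronic energy at B3LYP-D3(BJ)/def2-TZVP//B3LYP-D3(BJ)/def2-SVP in the gas phase. The next one delivers an 11.1 kcal/mol barrier above the separated molecules, in electronic energy at M06-2X/6-311+G(d,p)//B3LYP-D3(BJ)/def2-SVP in the gas phase. I keep that name and take its other basis set, and I write down a 12.3 kcal/mol barrier above the separated molecules, in electronic energy at M06-2X/def2-TZVP//B3LYP-D3(BJ)/def2-SVP in the gas phase. A third name comes in with a 4.2 kcal/mol barrier above the separated molecules, in electronic energy at PBE0-D3(BJ)/def2-SVP//B3LYP-D3(BJ)/def2-SVP in the gas phase. Its other basis set brings a 7.2 kcal/mol barrier above the separated molecules, in electronic energy at PBE0-D3(BJ)/def2-TZVP//B3LYP-D3(BJ)/def2-SVP in the gas phase.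

Now the other end of the step. Where does the product side lie at each level? I begin again with a -32.8 kcal/mol reaction energy between the separate, relaxed molecules of the two sides, in electronic energy at B3LYP-D3(BJ)/def2-SVP in the gas phase. The first single point brings a -29.4 kcal/mol reaction energy between the separate, relaxed molecules of the two sides, in electronic energy at B3LYP-D3(BJ)/def2-TZVP//B3LYP-D3(BJ)/def2-SVP in the gas phase. Next I note a -33.7 kcal/mol reaction energy between the separate, relaxed molecules of the two sides, in electronic energy at M06-2X/6-311+G(d,p)//B3LYP-D3(BJ)/def2-SVP in the gas phase. Its partner level has a -34.4 kcal/mol reaction energy between the separate, relaxed molecules of the two sides, in electronic energy at M06-2X/def2-TZVP//B3LYP-D3(BJ)/def2-SVP in the gas phase. The third name comes with a -40.8 kcal/mol reaction energy between the separate, relaxed molecules of the two sides, in electronic energy at PBE0-D3(BJ)/def2-SVP//B3LYP-D3(BJ)/def2-SVP in the gas phase. I close this list with a -39.2 kcal/mol reaction energy between the separate, relaxed molecules of the two sides, in electronic energy at PBE0-D3(BJ)/def2-TZVP//B3LYP-D3(BJ)/def2-SVP in the gas phase.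

That leaves the barrier shifts, and I take them in the same order, one at a time. Set against B3LYP-D3(BJ)/def2-SVP, B3LYP-D3(BJ)/def2-TZVP//B3LYP-D3(BJ)/def2-SVP raises the barrier, counted from the separated molecules, by 3.7 kcal/mol; both barriers are in electronic energy in the gas phase. On to the next name. Set against B3LYP-D3(BJ)/def2-SVP, M06-2X/6-311+G(d,p)//B3LYP-D3(BJ)/def2-SVP raises the barrier, counted from the separated molecules, by 6.3 kcal/mol; both barriers are in electronic energy in the gas phase. I stay with that name for one more line. Set against B3LYP-D3(BJ)/def2-SVP, M06-2X/def2-TZVP//B3LYP-D3(BJ)/def2-SVP raises the barrier, counted from the separated molecules, by 7.5 kcal/mol; both barriers are in electronic energy in the gas phase. Now the third name. Set against B3LYP-D3(BJ)/def2-SVP, PBE0-D3(BJ)/def2-SVP//B3LYP-D3(BJ)/def2-SVP moves the barrier, counted from the separated molecules, by 0.6 kcal/mol: the two values count as about the same; both barriers are in electronic energy in the gas phase. One line remains. Set against B3LYP-D3(BJ)/def2-SVP, PBE0-D3(BJ)/def2-TZVP//B3LYP-D3(BJ)/def2-SVP raises the barrier, counted from the separated molecules, by 2.4 kcal/mol; both barriers are in electronic energy in the gas phase.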